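In `C/[C:1](=[N:6]\c1cc(F)cc(F)c1)[O:8][c:3]1ccccc1>>C[C:1]([N:6](c1cc(F)cc(F)c1)[c:3]1ccccc1)=[O:8]`, C3-N6 forms and C3-O8 breaks; the phenyl ring attached through C3 passes from O8 to N6. The reactant is an imidate. Its central carbon C1 carries a methyl group, a double bond to N6 and a single bond to O8. O8 has two neighbours, C1 and C3. C3 is a ring carbon of a phenyl group that bears no substituent, and the two ring carbons next to C3 each carry a hydrogen. N6 also has two neighbours, C1 and a second aromatic ring. This ring is a phenyl group with a fluorine at each of its two meta positions, and its two ortho positions carry hydrogen. In the reactant the atoms C3, O8, C1 and N6 form an open chain, with C3 and N6 at its ends. Inside that chain, C1-N6 drops to a single bond and O8-C1 rises to a double bond. The product is an amide: O8 is now a carbonyl oxygen on C1, and N6 now bears C1 and two aryl rings, the unsubstituted phenyl ring through C3 among them.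

The numbers of 36 reactions of our own computing, each, as drawn, a Chapman rearrangement, stand together on a card (a summary in numbers, counted over reactions of one class) of this reaction's class; these reactions all start from an aryl or pyridin-2-yl N-methylimidate, a phenyl acetimidate with an aryl or furyl group on nitrogen, or phenyl N-(3-methoxyphenyl)formimidate, with a second aromatic ring on the imidoyl carbon, on the ring that shifts or on nitrogen. At ωB97M-V/def2-TZVP//B3LYP-D3(BJ)/def2-SVP in the gas phase, all energies are electronic; a barrier counts from the minimum at the reactant end of the path. From 39.4 kcal/mol to 44.5 kcal/mol run the middle eight tenths of the card's barriers; the median of all is 41.0 kcal/mol. For a member left out, the estimate by the others' median lies 1.8 kcal/mol from its calculated barrier on the mean; it comes within two kcal/mol for 53% of the members. For this reaction the estimate, the median of the other members, is 40.8 kcal/mol. The calculation on this reaction itself puts the barrier at 44.2 kcal/mol. That lies inside the span of the card's middle eight tenths. The estimate missed by 3.4 kcal/mol, too low; that is larger than the card's mean error of 1.8 kcal/mol. At the saddle point, eight of ten of the card's reactions show C3-N6 at 1.81 Å to 1.89 Å; estimate 1.83 Å, calculation 1.87 Å; eight of ten of the card's reactions show C3-O8 at 1.69 Å to 1.79 Å; estimate 1.70 Å, calculation 1.77 Å.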